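`COc1ccc([SiH2:3][C:7](C)=[O:2])cc1`

Si3-O2 has to form and Si3-C7 has to break in `COc1ccc([SiH2:3][C:7](C)=[O:2])cc1>>COc1ccc([SiH2:3][O:2][C:7]C)cc1`. The step drawn here, read from left to right, is a 1,2-shift of silicon from carbon to oxygen in an acylsilane.

What is the reactant? It is a neutral molecule built on a six-membered benzene ring, and that ring carries two groups in para positions: a methoxy group and a silyl group. The silicon of the silyl group is Si3. It bears two hydrogens, the ring and the acyl carbon C7.

What sits at C7? It has three neighbours: Si3, a methyl group and O2, with a double bond to O2. The reactant therefore has an acetyl group on silicon. O2 has C7 as its one neighbour.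

What else has to change, beyond the two bonds already named? O2 stays attached to C7, and C7-O2 drops to a single bond.

Which groups take no part in these changes as drawn? The benzene ring, the methoxy group, the methyl group on C7 and the two hydrogens on Si3 all keep their places. The bond from Si3 to the ring also stays as it is.

What is new in the product? Si3-O2 is the new bond, and O2 now links Si3 and C7. Si3 bears O2 where it bore C7. C7 now bears the methyl group and O2 alone: as drawn, it is a carbene carbon with two neighbours and no hydrogen. The product is neutral, and it holds the same atoms as the reactant.

Both barriers are electronic energies in the gas phase, counted from the reactant at its lowest located minimum, on geometries from B3LYP-D3(BJ)/def2-SVP. The barrier of this step: 35.0 kcal/mol at B3LYP-D3(BJ)/def2-SVP; 31.5 kcal/mol at B3LYP-D3(BJ)/def2-TZVP; the move, -3.5 kcal/mol. For that change the class's median is -3.6 kcal/mol over 43 steps computed alike; eight of ten lie between -3.9 kcal/mol and -3.2 kcal/mol; this step lies inside that span. For a next step of this class computed alike: add the class's median to the barrier at B3LYP-D3(BJ)/def2-SVP and allow for 0.4 kcal/mol: in eight of ten or more of these steps the sum lay that near the barrier at B3LYP-D3(BJ)/def2-TZVP. This step's own sum, 31.4 kcal/mol, misses its barrier at B3LYP-D3(BJ)/def2-TZVP by 0.1 kcal/mol: within the allowance; taken as it is, the barrier at B3LYP-D3(BJ)/def2-SVP misses that at B3LYP-D3(BJ)/def2-TZVP by 3.5 kcal/mol; this step is itself among the 43 steps counted.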